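This case turns on one group in a pair of additions, and the structures as drawn already locate it. The hydroxymethyl member is drawn as `C=C/[CH:6]=[N+:5](\C)[CH2-:8].OC[C:9]#[CH:3]>>C=C[C@@H:6]1[N:5](C)[CH2:8][C:9](CO)=[CH:3]1`, and the methoxy member as `C=C/[CH:6]=[N+:5](\C)[CH2-:8].CO[C:9]#[CH:3]>>C=C[C@@H:6]1[N:5](C)[CH2:8][C:9](OC)=[CH:3]1`. In the partner common to both, `C=C/[CH:6]=[N+:5](/[CH2-:8])C`, C6 bears a vinyl group, N5 bears a methyl group and C8 is a bare methylene end. In each alkyne C3 bears hydrogen and C9 bears the varied group: a hydroxymethyl group in `[CH:3]#[C:9]CO` and a methoxy group in `[CH:3]#[C:9]OC`. In the methoxy member an oxygen stands directly on C9; in the hydroxymethyl member a carbon stands there, and the oxygen is attached to that carbon. The varied group therefore sits on an atom that takes a new bond. C8-C9 forms at that atom, and C6-C3 forms in the same step, closing the rings of `C=C[C@H]1C=C(CO)CN1C` and `C=C[C@H]1C=C(OC)CN1C`.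

The forecaster reasoned that the barrier would depend mainly on how well the alkyne could accept electron density from its electron-rich partner. It reasoned that a hydroxymethyl group would disturb the alkyne only weakly. The forecaster expected a methoxy group to act as a strong pi donor and, mistakenly, to make the oxygen-bearing carbon the electron-rich end of the triple bond; in an alkynyl ether that end is the far carbon, C3. From that mistaken premise, the forecaster argued that attack by the nucleophilic end C8 at the oxygen-bearing carbon would be the worst electronic mismatch. The forecaster expected the hydroxymethyl member to have the lower barrier and guessed a size for the gap.

Energies enter at this point, and here the level is ωB97M-V/def2-TZVP//B3LYP-D3(BJ)/def2-SVP in the gas phase, energies are told in electronic energy and a barrier is measured from the separated molecules, save where something else is named. On the order of the pair, the blind forecast that the hydroxymethyl member would have the lower barrier holds: the barrier in electronic energy above the separated molecules at ωB97M-V/def2-TZVP//B3LYP-D3(BJ)/def2-SVP in the gas phase for the methoxy member, -0.5 kcal/mol, is higher than that for the hydroxymethyl member, -1.7 kcal/mol. The blind forecast of 3.0 kcal/mol for the gap by which the hydroxymethyl member would lie below the other, both barriers taken in electronic energy above the separated molecules at ωB97M-V/def2-TZVP//B3LYP-D3(BJ)/def2-SVP in the gas phase, came out 1.8 kcal/mol too large, which counts as a hit. In the calculation, the barrier in electronic energy above the separated molecules at ωB97M-V/def2-TZVP//B3LYP-D3(BJ)/def2-SVP in the gas phase of the hydroxymethyl member lies 1.2 kcal/mol below that of the methoxy member. Taken at the level of the geometries alone, the barrier in electronic energy above the separated molecules at B3LYP-D3(BJ)/def2-SVP in the gas phase for the hydroxymethyl member, -3.3 kcal/mol, is lower than that for the methoxy member, -2.1 kcal/mol.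

Next come the two transition states, read with the bonds at C9 in view. For what follows, charges are IAO charges and bond orders are Wiberg bond orders in the IAO basis, at B3LYP-D3(BJ)/def2-SVP. The transition state is early in both members. C8-C9 is the forming bond at the atom carrying the varied group, and C6-C3 is the forming bond at the other alkyne carbon. C8-C9 and C6-C3 are about equally far along at the transition state of the hydroxymethyl member. For the evenness with which the bonds change in each member, the synchronicity at the transition state of the methoxy member, 0.80, is smaller than that at the transition state of the hydroxymethyl member, 0.95. The two members are about the same in the mean share of their change in bond order that the two forming bonds have made, the charge on C6 and the charge on C8, all at the transition state. The step ends in the ring products, and the reaction energy in electronic energy between the separate, relaxed molecules of the two sides at ωB97M-V/def2-TZVP//B3LYP-D3(BJ)/def2-SVP in the gas phase for the hydroxymethyl member, -84.9 kcal/mol, is higher than that for the methoxy member, -94.4 kcal/mol.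

Back at the transition states, the alkyne carbons remain to be read. At the atom that carries the varied group, the charge on C9 at the transition state of the hydroxymethyl member, -0.09 e, is more negative than that at the transition state of the methoxy member, 0.12 e. At the alkyne carbon bearing hydrogen, the charge on C3 at the transition state of the hydroxymethyl member, -0.27 e, is more positive than that at the transition state of the methoxy member, -0.37 e. Does the charge on C3 at the transition state go along with the barrier here? In this pair the lower barrier in electronic energy above the separated molecules at ωB97M-V/def2-TZVP//B3LYP-D3(BJ)/def2-SVP in the gas phase goes with the less negative charge on C3 at the transition state.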